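What happens in this step, `C[c:6]1[c:7](N)[n:4]o[c:9]1N>>C[C:6]1=[C:7](N)[N:4]2O[C:9]21N`, and how high is its barrier?

A carbon-nitrogen bond forms, an aromatic carbon-carbon bond becomes a double bond, an aromatic carbon-carbon bond becomes a single bond, an aromatic carbon-nitrogen bond becomes a single bond, an aromatic carbon-oxygen bond becomes a single bond and an aromatic nitrogen-oxygen bond becomes a single bond: this pattern the step shares with the other members of its class, steps that start from one molecule, all from two public data sets, all recomputed at one level. Membership goes by the changing bonds and by which of them share an atom, not by what else the molecule bears; the largest member has 10 non-hydrogen atoms.

Start with the groups on and next to the reacting atoms. C6 carries a methyl group, and C7 and C9 each carry an amino group, which places C6 between two amino-bearing carbons. N4 carries no substituent: its two neighbours in the ring are C7 and the oxygen. The oxygen stands between N4 and C9, the two atoms that become bonded, and C9 is thus attached to both the ring oxygen and the nitrogen of its amino group. The reactant is a five-membered aromatic ring with nitrogen and oxygen side by side, and the product holds the same atoms, since one molecule rearranges here. Now the changes in the bonds. C9-N4 forms, a new bond across the ring. C9-C6 drops to a single bond, C7-N4 drops to a single bond, and C7-C6 rises to a double bond. The product has a three-membered ring of nitrogen, oxygen and carbon that shares one bond with a four-membered ring of nitrogen and three carbons. N4 is now bonded to C7, C9 and the oxygen, and C9 bears the amino group, the oxygen, N4 and C6. The double bond C7-C6 joins the amino-bearing carbon to the methyl-bearing carbon.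

B3LYP-D3(BJ)/def2-SVP, gas phase, for energies, geometries and harmonic frequencies alike; in this class one molecule passes through the saddle point, and both barriers count from the minimum at the reactant end of the path. To the electronic barrier is added the change in zero-point energy, the energy that a molecule's vibrations keep even at absolute zero. For this step the calculation gives 74.7 kcal/mol in electronic energy and 72.2 kcal/mol with zero-point energy: its correction is -2.5 kcal/mol. 32 steps of the class are counted: their median correction is -3.2 kcal/mol, and four of five run from -3.6 kcal/mol to -2.5 kcal/mol; this step's correction lies at the upper end of that range. A margin of 0.7 kcal/mol around the electronic barrier less 3.2 kcal/mol took in at least four in five of these steps: keep it for a further step. The rule's answer for this step is 71.5 kcal/mol, the calculated barrier 72.2 kcal/mol; they part by 0.7 kcal/mol: inside the margin.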